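`COC(=O)[N-:1]/[N+:3](C)=[N:8]/C.N#CC[C:4]#[CH:6]>>COC(=O)[N:1]1[N:3](C)[N:8](C)[C:4](CC#N)=[CH:6]1`

`C/[N:8]=[N+:3](\C)[N-:1]C(=O)C(F)(F)F.N#CC[C:4]#[CH:6]>>C[N:8]1[N:3](C)[N:1](C(=O)C(F)(F)F)[CH:6]=[C:4]1CC#N`

Each of the two reactions drawn here, read from left to right, is a 1,3-dipolar cycloaddition of an azimine to an alkyne.

The two drawings differ in one group, the one on N1. The methoxycarbonyl member carries a methoxycarbonyl group there and the trifluoroacetyl member a trifluoroacetyl group, and in each the carbonyl carbon of that group is the atom bonded to N1. The rest of the two drawings is identical. N1 is an atom that gains a bond, and the changed group stands directly on it.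

The azimine is a chain of three nitrogen atoms. N1, at one end, bears the formal negative charge. The central N3 bears the formal positive charge and a methyl group. N8, at the other end, bears a methyl group and is joined to N3 by a double bond. The partner in both reactions is a terminal alkyne: C6 bears a hydrogen, and C4 bears a methylene group that carries a cyano group.

Two bonds form, N8-C4 and N1-C6, and none breaks. N8-N3 drops to a single bond, and C4-C6, a triple bond in the alkyne, is a double bond in the product. Each product is a neutral five-membered ring of N1, N3, N8, C4 and C6, with methyl groups on N3 and N8.

Both kinds of energy rest on the geometries computed at B3LYP-D3(BJ)/def2-SVP, and the harmonic frequencies are computed there too; a gap is called only where it is larger than 1.0 kcal/mol; the numbers compared are barriers at B3LYP-D3(BJ)/def2-SVP in the gas phase; for either member a barrier is the height above the separated molecules; for the free energies every molecule counts as an ideal gas at 1 atm and 298.15 K; the free energy, unlike the electronic energy, counts that two separate molecules give up free motion to reach one saddle point.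

The methoxycarbonyl member comes to a barrier of 4.0 kcal/mol in electronic energy, the trifluoroacetyl member to one of 4.6 kcal/mol, a gap of 0.6 kcal/mol: too close to call.

The barriers in free energy are 18.3 kcal/mol for the methoxycarbonyl member and 19.4 kcal/mol for the trifluoroacetyl member: the methoxycarbonyl member has the lower one, by 1.1 kcal/mol.

The change from electronic energy to free energy moves the methoxycarbonyl member's barrier by +14.3 kcal/mol and the trifluoroacetyl member's by +14.8 kcal/mol: the gap (the trifluoroacetyl member's barrier less the methoxycarbonyl member's) goes from +0.6 kcal/mol to +1.1 kcal/mol and so moves by 0.5 kcal/mol.

Among 532 counted pairs that 359 reactions of the class form, a gap moves by 0.5 kcal/mol in the median where a barrier moves by 13.1 kcal/mol (sizes alone), and by 1.0 kcal/mol or less in eight pairs of ten; the order that is called in electronic energy, in 355 pairs, stands in free energy in 315, is turned round in 1 and is too close to call in 39; the count holds this pair too.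

With a further pair of the class in view, the gap in free energy is usually found within 1.0 kcal/mol of the gap in electronic energy; a single barrier is another matter: its median move, 13.1 kcal/mol, is at least twice the gap's, 0.5 kcal/mol; none of these numbers says how accurate the harmonic treatment is.

This pair's own move of the gap, 0.5 kcal/mol, lies within the 1.0 kcal/mol of eight in ten; and an order that cannot be called in electronic energy is called in free energy: the lower barrier is the methoxycarbonyl member's.

How often such an estimate holds was counted on some computed cases of the class; for further cases it may hold less often.

With the geometries unchanged, a better level, ωB97M-V/def2-TZVP, gives electronic barriers of 11.0 kcal/mol for the methoxycarbonyl member and 10.8 kcal/mol for the trifluoroacetyl member.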